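How high is the barrier of `C[C:5]#[N+:4][CH2-:1].C[C:8](C)=[CH:6]C1CC1>>C[C:5]1=[N:4][CH2:1][C:8](C)(C)[C@@H:6]1C1CC1`, and what does its transition state look like?

The forecaster reasoned that the ylide would be a strong, high-lying donor feeding the empty orbital of the alkene. Before we follow that thought further, let us read the drawing together. As drawn, from left to right, this step is a 1,3-dipolar cycloaddition of a nitrile ylide to an alkene. Partner A is `[CH2-:1][N+:4]#[C:5]C`, which bears C1, N4 and C5, and partner B is `C[C:8](C)=[CH:6]C1CC1`, which bears C6 and C8. Two bonds form, C5-C6 and C1-C8. C1 is the methylene end of partner A, and C5 bears a methyl group. The alkene carries two methyl groups on C8 and a cyclopropyl group on C6. The product is a five-membered ring that holds a carbon-nitrogen double bond.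

Now back to the forecaster's reasoning. The forecaster judged that the groups on the alkene would leave it a weak acceptor, and it reasoned that this mismatch should raise the barrier. It also expected the two methyl groups at C8 to add to that barrier. It still expected the reaction to be facile, and it expected the energy released by two new sigma bonds to keep the transition state early.

The forecaster then turned to the two new bonds. It reasoned that C1 and C8 would carry the largest orbital coefficients for their bond. It also expected the two methyl groups on C8 to push C1-C8 outward, while C5-C6 would meet the less encumbered methine carbon C6. The forecaster concluded that both forming bonds should be long, with C5-C6 slightly the shorter of the two. The forecaster argued that bonds of that length would mark an early transition state.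

From here on we leave the structures and go to the calculation. The setting, unless another is named: electronic energy, ωB97X-D/def2-TZVP//B3LYP-D3(BJ)/def2-SVP, the gas phase, with a barrier measured from the separated molecules.

Begin with the height you asked about. In the calculation, on the geometries optimised at B3LYP-D3(BJ)/def2-SVP, the saddle point's and those of the minima on both sides, the barrier in electronic energy above the separated molecules in the gas phase comes to 7.6 kcal/mol at B3LYP-D3(BJ)/def2-SVP, 11.2 kcal/mol at M06-2X/def2-TZVP, 8.7 kcal/mol at PBE0-D3(BJ)/def2-TZVP, 9.5 kcal/mol at ωB97X-D/def2-SVP and 11.8 kcal/mol at ωB97X-D/def2-TZVP. The blind forecast of 13.0 kcal/mol for the barrier in electronic energy above the separated molecules at ωB97X-D/def2-TZVP//B3LYP-D3(BJ)/def2-SVP in the gas phase came out 1.2 kcal/mol too high, which counts as a hit. For the step as a whole, the calculation gives a reaction energy that comes to -74.7 kcal/mol between the separate, relaxed molecules of the two sides, in electronic energy at ωB97X-D/def2-TZVP//B3LYP-D3(BJ)/def2-SVP in the gas phase.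

Now for your second question, the look of the transition state. The optimised saddle point has a single imaginary frequency of 358i cm-1, and the path runs in one stage. Take the two new bonds one at a time. The structure has a C5-C6 distance of 2.41 Å at the transition state. The forecast of 2.25 Å for C5-C6 came out 0.16 Å too short. The other new bond stands at a C1-C8 distance of 2.50 Å. The forecast of 2.35 Å for C1-C8 came out 0.15 Å too short, which counts as a hit. For comparison, the finished ring has a C5-C6 distance of 1.53 Å at the product end of the path and a C1-C8 distance of 1.55 Å.

The motion across the saddle point is worth a look as well. In that mode, C5-C6 makes up 33% of the stretching of the two forming bonds in the imaginary mode, and C1-C8 makes up 67% of the stretching of the two forming bonds in the imaginary mode.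

Distances are one measure, and electrons give us another. The bond orders are of Wiberg's kind, in the IAO basis and the charges are IAO charges, at B3LYP-D3(BJ)/def2-SVP. Start with the frontier orbitals, where the gap from the HOMO of partner A to the LUMO of partner B at B3LYP-D3(BJ)/def2-SVP, 6.0 eV, and the gap from the HOMO of partner B to the LUMO of partner A at B3LYP-D3(BJ)/def2-SVP, 5.8 eV, are about the same. At the saddle point, partner A has given up 0.09 e of charge at the transition state. The bonds themselves come next, with C5-C6 with a bond order of 0.23 at the transition state and C1-C8 with a bond order of 0.23. Beside them the same structure has C6-C8 with a bond order of 1.61 and C1-N4 with a bond order of 1.42. Put as progress, the two forming bonds have made 24% of their change in bond order on average, and at the transition state, C1-C8 and C5-C6 are about equally far along. The blind forecast that the transition state would be early holds: this is an early transition state.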